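`C[Si](C)(C)Cc1cc[c:1]([N+:2]#[C-:4])cc1`

A ring carbon, C1, carries the isocyano group in `C[Si](C)(C)Cc1cc[c:1]([N+:2]#[C-:4])cc1>>C[Si](C)(C)Cc1cc[c:1]([C:4]#[N:2])cc1`. Its nitrogen, N2, stands directly on C1. Its terminal carbon, C4, is bonded to N2 and to no other atom. The two ring neighbours of C1 are carbons that each bear one hydrogen. As drawn, from left to right, this step is a rearrangement of an isocyanide to a nitrile.

What else does the reactant hold? The ring is a six-membered benzene ring with two substituents, para to each other. Opposite C1 stands a methylene group, whose carbon is bonded to a silicon atom. That silicon bears three methyl groups, and the whole substituent is a trimethylsilylmethyl group.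

What charges are drawn? N2 carries a formal positive charge and C4 a formal negative charge. The two cancel, and the reactant is a neutral molecule. The drawing puts a triple bond between these two atoms.

Which bonds change? There are two. C1-N2 breaks and C1-C4 forms, in the same step. Three atoms are therefore involved: the ring carbon and the two atoms of the isocyano group. C1 keeps its two ring neighbours on both sides of the arrow, and the count of its bonded neighbours stays at three. The triple bond between the nitrogen and the carbon of the group is drawn on both sides as well. No bond of the methylene group, the silicon atom or the methyl groups stands among the changes.

What is new in the product? The new bond is C1-C4, and it places a cyano group on the ring. C4 now bears C1 and the triple bond to N2, while N2 is the terminal atom and bears C4 alone. The product shows no formal charges.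

Counted from the reactant at its lowest located minimum; in this class one molecule passes through the saddle point; all at B3LYP-D3(BJ)/def2-SVP, geometries and harmonic frequencies too, as an ideal gas at 298.15 K and 1 atm. Added here are the changes in zero-point energy and thermal enthalpy and the entropy term, which is minus the temperature times the change in entropy. In electronic energy 41.8 kcal/mol, in free energy 40.3 kcal/mol: this reaction's correction comes to -1.5 kcal/mol. 192 reactions of the class are counted: their median correction is -1.5 kcal/mol, and four of five run from -1.9 kcal/mol to -1.3 kcal/mol; here it lies inside that range. Taking 1.5 kcal/mol off the electronic barrier of each of these reactions gave the one in free energy to within 0.4 kcal/mol in at least four cases in five: the margin to keep. Here: 41.8 kcal/mol less 1.5 kcal/mol leaves 40.3 kcal/mol, against 40.3 kcal/mol computed: 0.0 kcal/mol apart, inside the margin.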